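The forecaster reasoned from `C1O[C@H]1[CH2:7][OH:5]>>[H][H].C1O[C@H]1[CH:7]=[O:5]` that H5 and H7 would leave as one hydrogen molecule through a single four-centre arrangement of C7, H7, H5 and O5. The reactant `[OH:5][CH2:7][C@H]1CO1` is a primary alcohol: C7 carries H7 and the hydroxyl group O5-H5, and it is joined to a carbon of a three-membered ring that holds one oxygen. One product is the hydrogen molecule `[H][H]`, and the other is the aldehyde `[O:5]=[CH:7][C@H]1CO1`. As drawn, H5-H7 forms, C7-H7 and O5-H5 break, and O5-C7 rises to a double bond. The three-membered ring is drawn alike on both sides and has no bond among those that change.

The forecaster judged this arrangement to be very demanding. It pictured the two hydrogens drawn toward each other while both would remain partly attached to atoms bonded to one another. It reasoned that H5-H7 would be paid for with two strong bonds and that electronic assistance would be scarce. The ring beside C7 was thought to give the developing carbonyl no stabilisation. The forecaster expected no meaningful lowering of the barrier from it.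

For the geometry, the forecaster expected C7-H7 to be stretched considerably. It reasoned that O5-H5 would stretch less because the hydroxyl hydrogen would already be partly protonic. The forecaster concluded that the saddle point would be late, with H5-H7 largely formed and the carbonyl largely developed in a strongly endothermic reaction.

The questions can now be taken in turn: how high, how stretched, and how far along. For the energies, the level is ωB97M-V/def2-TZVP//B3LYP-D3(BJ)/def2-SVP in the gas phase and the energies are given in electronic energy, unless something else is named; a barrier is counted from the minimum at the reactant end of the path. Between the two ends, the calculation places a reaction energy of 28.3 kcal/mol in electronic energy between the minima at the two ends of the path at ωB97M-V/def2-TZVP//B3LYP-D3(BJ)/def2-SVP in the gas phase. The climb to the saddle point comes out as a 94.1 kcal/mol barrier in electronic energy above the minimum at the reactant end of the path at ωB97M-V/def2-TZVP//B3LYP-D3(BJ)/def2-SVP in the gas phase. The blind forecast of 85.0 kcal/mol for the barrier in electronic energy above the minimum at the reactant end of the path at ωB97M-V/def2-TZVP//B3LYP-D3(BJ)/def2-SVP in the gas phase lies 9.1 kcal/mol under the calculated value.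

Next come the lengths, one bond at a time. The optimised structure starts with C7-H7 at 1.11 Å at the reactant end of the path and reaches C7-H7 at 1.48 Å at the transition state. The forecast of 1.55 Å for C7-H7 is 0.07 Å longer than the calculated value and counts as a hit.

The hydroxyl bond is the next to ask about. Its computed course runs from O5-H5 at 0.97 Å at the reactant end of the path to O5-H5 at 1.39 Å at the transition state. The forecast of 1.25 Å for O5-H5 is 0.14 Å shorter than the calculated value.

The third bond is the one that forms. The saddle point has H5-H7 at 1.01 Å, and the path ends with H5-H7 at 0.76 Å at the product end of the path. This saddle point carries a single imaginary frequency of 2200i cm-1. Its motion is shared out among the three bonds. H5-H7 makes up 43% of the stretching of the three forming and breaking bonds in the imaginary mode, and O5-H5 makes up 44% of the stretching of the three forming and breaking bonds in the imaginary mode. C7-H7 makes up 13% of the stretching of the three forming and breaking bonds in the imaginary mode.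

What remains is how far each bond has come in electronic terms. Here bond orders are Wiberg bond orders in the IAO basis and charges are IAO charges, at B3LYP-D3(BJ)/def2-SVP. The calculated structure at the saddle point has a bond order of 0.37 for C7-H7 at the transition state, a bond order of 0.18 for O5-H5 and a bond order of 0.27 for H5-H7. The carbonyl bond in the making stands at a bond order of 1.17 for O5-C7. The hydrogen that leaves from carbon carries a charge of 0.11 e on H7 at the reactant end of the path, beside a charge of -0.05 e on H7 at the transition state. The oxygen has a charge of -0.53 e on O5 at the reactant end of the path, beside a charge of -0.63 e on O5 at the transition state.

Expressed as progress, C7-H7 stands at 60% of its change in bond order, and O5-H5 stands at 80% of its change in bond order. The guess that O5-H5 would stretch less than C7-H7 does not hold: O5-H5 has lengthened slightly more and is further broken. H5-H7 stands at 27% of its change in bond order, and on average the three forming and breaking bonds stand at 56% of their change in bond order. The calculation assigns a synchronicity of 0.74 at the transition state, and along the path the bonds change in one stage. As for the look of the transition state, the blind forecast that the transition state would be late does not hold: the transition state is central.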